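`COC(OC)[C:4]1=[CH:8][C:1](C)(C)[S:7][CH:6]=[CH:3]1>>COC(OC)/[C:4]([CH:8]=[C:1](C)C)=[CH:3]/[CH:6]=[S:7]`

`C[C:1]1(C)[CH:8]=[C:4](Oc2ccccc2)[CH:3]=[CH:6][S:7]1>>C[C:1](C)=[CH:8]/[C:4](Oc1ccccc1)=[CH:3]\[CH:6]=[S:7]`

The pair shown is made of two reactions of a single class: from left to right as drawn, a six-electron ring opening of a 2H-thiopyran, in which the bond from sulfur to the saturated ring carbon breaks, to an open-chain thiocarbonyl compound with a cis middle double bond each time.

The dimethoxymethyl member and the phenoxy member share their skeleton and their bond changes. On the left-hand side of each stands a six-membered ring holding one sulfur atom and five carbons. The ring atoms in order are S7, C1, C8, C4, C3 and C6, with two methyl groups on C1 and double bonds at C8-C4 and C3-C6. On the right-hand side of each stands an open chain, with the two methyl groups on C1 at one end and S7 at the other. The S7-C1 bond breaks. C1-C8 rises to a double bond, C4-C3 rises to a double bond, and S7-C6 rises to a double bond. C8-C4 drops to a single bond, and C3-C6 drops to a single bond.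

The one group that is changed stands on C4. In the dimethoxymethyl member it is a carbon bearing one hydrogen and two methoxy groups, bonded to C4 through that carbon. In the phenoxy member it is a phenyl ring bonded to C4 through an oxygen atom. On both sides of each reaction the group sits on C4, an atom whose bonds change. In the ring on the left-hand side it stands two bonds from C1, through C8, and three bonds from S7, through C3 and C6.

Both reaction energies are defined alike: the difference between the reactant and the product, each at its lowest located minimum, with the left-hand side subtracted; the four numbers rest on the structures optimised at B3LYP-D3(BJ)/def2-SVP; the four reaction energies are electronic energies, computed for the gas phase; which member has the lower, that is the more negative, reaction energy is said only for differences above 1.0 kcal/mol.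

At B3LYP-D3(BJ)/def2-SVP, 14.9 kcal/mol is computed as the reaction energy of the dimethoxymethyl member, 10.6 kcal/mol as that of the phenoxy member, so that the phenoxy member lies 4.3 kcal/mol lower.

At B3LYP-D3(BJ)/def2-TZVP the dimethoxymethyl member shows a reaction energy of 13.2 kcal/mol, the phenoxy member one of 10.0 kcal/mol; the difference comes to 3.2 kcal/mol, and the lower value belongs to the phenoxy member.

The difference, the phenoxy member's reaction energy less the dimethoxymethyl member's, is what a formal exchange would cost or give: the phenoxy member's reaction forwards together with the dimethoxymethyl member's backwards.

Between B3LYP-D3(BJ)/def2-SVP and B3LYP-D3(BJ)/def2-TZVP the shifts in reaction energy are -1.7 kcal/mol for the dimethoxymethyl member, -0.6 kcal/mol for the phenoxy member; the difference was -4.3 kcal/mol and becomes -3.2 kcal/mol: a change of 1.1 kcal/mol.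

In this class, where 263 pairs of 242 reactions are counted, this change of level shifts a reaction energy by 0.6 kcal/mol and the difference within a pair by 0.4 kcal/mol, median sizes; in eight pairs out of ten the difference changes by at most 0.7 kcal/mol; for the 222 pairs that can be ranked at B3LYP-D3(BJ)/def2-SVP, the ranking at B3LYP-D3(BJ)/def2-TZVP is the same in 216, reversed in none and too close to call in 6; that count includes this pair.

On a further pair from this class, the difference at B3LYP-D3(BJ)/def2-SVP serves as the estimate at B3LYP-D3(BJ)/def2-TZVP, to within 0.7 kcal/mol eight times out of ten; in 216 of the 222 ranked pairs the lower member stays the same; single reaction energies are shifted more, but less than twice as much: 0.6 kcal/mol against 0.4 kcal/mol in the median; the 0.7 kcal/mol reflects how the differences scatter, not how accurate either level is.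

This pair: a change of 1.1 kcal/mol in the difference, outside the 0.7 kcal/mol that covers eight pairs in ten; and the phenoxy member keeps the lower reaction energy from B3LYP-D3(BJ)/def2-SVP to B3LYP-D3(BJ)/def2-TZVP.

How often such an estimate holds was counted on some computed cases of the class; for further cases it may hold less often.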